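`CS[c:6]1o[cH:4][cH:2][cH:1]1.Fc1cc(F)cc([CH:5]=[O:3])c1`

What does the cycloaddition of a methylthio furan to an aryl aldehyde show at its barrier and its transition state when the aryl group on C5 is 2-chlorophenyl and not 3,5-difluorophenyl?

The two reactions as drawn are `CS[c:6]1o[cH:4][cH:2][cH:1]1.Fc1cc(F)cc([CH:5]=[O:3])c1>>CS[C@@:6]12O[C@@H:4]([CH:2]=[CH:1]1)[C@@H:5](c1cc(F)cc(F)c1)[O:3]2` for the 3,5-difluorophenyl member and `CS[c:6]1o[cH:4][cH:2][cH:1]1.Clc1ccccc1[CH:5]=[O:3]>>CS[C@@:6]12O[C@@H:4]([CH:2]=[CH:1]1)[C@@H:5](c1ccccc1Cl)[O:3]2` for the 2-chlorophenyl member. In both, the methylthio group sits on C6 of the furan ring. C4 is the other ring carbon bonded to the ring oxygen, and it carries only hydrogen. The aldehyde carbon C5 carries the aryl group and is double-bonded to O3.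

Two bonds form, C4-C5 and C6-O3. C5-O3 drops to a single bond, and C2-C1 rises to a double bond. The varied group therefore stands on C5, an atom that gains a bond. The halogens stand further off on the aryl ring: the chlorine on the position next to the ring carbon bearing C5, the two fluorines one position beyond that.

The forecaster reasoned that electrons would flow from the furan toward the carbonyl. It expected the barrier to depend chiefly on how electron-poor the aryl ring would make C5. The forecaster argued that two meta fluorines would make C5 more electrophilic and O3 a better acceptor of charge. It judged that one chlorine would pull weaker than two fluorines. It also expected the ortho chlorine to brush against the approaching furan. The forecaster concluded that the 3,5-difluorophenyl member would have the lower barrier, with a gap coming from the second fluorine and the ortho chlorine.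

What follows is electronic energy at ωB97M-V/def2-TZVP on geometries from B3LYP-D3(BJ)/def2-SVP in the gas phase, with each barrier counted from the separated molecules, wherever nothing else is named. The blind forecast that the 3,5-difluorophenyl member would have the lower barrier does not hold: the barrier in electronic energy above the separated molecules at ωB97M-V/def2-TZVP//B3LYP-D3(BJ)/def2-SVP in the gas phase for the 2-chlorophenyl member, 18.1 kcal/mol, is lower than that for the 3,5-difluorophenyl member, 19.2 kcal/mol. On the size of the gap, the blind forecast of 1.5 kcal/mol for the gap by which the 3,5-difluorophenyl member would lie below the other, both barriers taken in electronic energy above the separated molecules at ωB97M-V/def2-TZVP//B3LYP-D3(BJ)/def2-SVP in the gas phase, came out 2.6 kcal/mol too large. In the calculation, the barrier in electronic energy above the separated molecules at ωB97M-V/def2-TZVP//B3LYP-D3(BJ)/def2-SVP in the gas phase of the 3,5-difluorophenyl member lies 1.1 kcal/mol above that of the 2-chlorophenyl member.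

Now the transition states, where the bond orders are of Wiberg's kind, in the IAO basis, at B3LYP-D3(BJ)/def2-SVP. The bond to ask about next is C4-C5, formed at the carbon that carries the aryl group, and then C6-O3. Set side by side, the two members are about the same in the C4-C5 distance, the C6-O3 distance, the share of its change in bond order that C4-C5 has made and the share of its change in bond order that C6-O3 has made, all at the transition state. Within each member, the two new bonds compare directly: at the transition state of the 3,5-difluorophenyl member, C6-O3 is less advanced than C4-C5, and at the transition state of the 2-chlorophenyl member, C6-O3 is less advanced than C4-C5. Along the path, the transition state is central in both members.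

At the product end of the step, the reaction energy in electronic energy between the separate, relaxed molecules of the two sides at ωB97M-V/def2-TZVP//B3LYP-D3(BJ)/def2-SVP in the gas phase for the 2-chlorophenyl member, 0.2 kcal/mol, is lower than that for the 3,5-difluorophenyl member, 1.7 kcal/mol. The final comparison returns to the barriers: the barrier in electronic energy above the separated molecules at B3LYP-D3(BJ)/def2-SVP in the gas phase for the 3,5-difluorophenyl member, 18.1 kcal/mol, is higher than that for the 2-chlorophenyl member, 16.7 kcal/mol.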